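Student: What happens, bond by bond, in the step `C[C:13]1=[CH:6][CH2:8][CH2:10][CH:4]=[C:12]1c1ccccn1.Cl[C:1]#[CH:5]>>C[c:13]1[cH:6][cH:8][cH:10][cH:4][c:12]1-c1ccccn1.Cl[CH:1]=[CH2:5]`?

Tutor: Do the two hydrogens cross as a pair, or does one leave the ring while the other waits? Start with the drawing. The step drawn here, read from left to right, is a transfer of two hydrogens from a cyclohexadiene to an alkyne, drawn as one step. Partner A is `C[C:13]1=[CH:6][CH2:8][CH2:10][CH:4]=[C:12]1c1ccccn1`, which bears C4, C6, H10, C8, H8, C10, C12 and C13, and partner B is `[CH:5]#[C:1]Cl`, which bears C1 and C5.

The six-membered carbon ring of partner A holds two double bonds, and on the product side it is a benzene ring. C8 and C10 are neighbours in that ring, each bearing two hydrogens, and the two that leave are H8 on C8 and H10 on C10. H8 ends on C5, and H10 ends on C1, the carbon that bears the chlorine. So two bonds break, H8-C8 and C10-H10, and two bonds form, H8-C5 and H10-C1. C5-C1, a triple bond as drawn, is a double bond on the product side. C13 and C12 are the ring carbons bearing the methyl group and the pyridine ring, and neither of them loses a hydrogen.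

That leaves some open questions. How far has each bond come at the top of the path? Does C1, with its chlorine, take up its hydrogen at another pace than C5? Which partner gives up electrons?

Partner A begins with an H8-C8 distance of 1.10 Å at the reactant end of the path and a C10-H10 distance of 1.11 Å. The transition state shows H8-C5 at 1.57 Å and H10-C1 at 1.51 Å and H8-C8 at 1.23 Å and C10-H10 at 1.24 Å at the transition state. Of the two new bonds, H10-C1 at the transition state, 1.51 Å, is shorter than H8-C5, 1.57 Å.

Bond orders are Wiberg bond orders in the IAO basis and charges are IAO charges, at B3LYP-D3(BJ)/def2-SVP. On that count, the four forming and breaking bonds have made 31% of their change in bond order on average at the transition state, and the transition state is early. Each pair can be read on its own: the bond order of H8-C5 at the transition state, 0.27, and that of H10-C1, 0.29, are about the same, and the bond order of H8-C8 at the transition state, 0.65, and that of C10-H10, 0.63, are about the same.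

And the pace along the whole path? Along the path C10-H10 and H8-C8 change together, and along the path H10-C1 and H8-C5 change together. The path runs in one stage.

Which way does charge go on the way up? Partner A has given up 0.15 e of charge at the transition state, and partner B has taken up 0.15 e of charge at the transition state.

Now the height of the climb. Unless the sentence names something else, read every energy as free energy (harmonic, 1 atm) at ωB97M-V/def2-TZVP on geometries from B3LYP-D3(BJ)/def2-SVP in the gas phase and every barrier as measured from the separated molecules. The calculation gives a 40.8 kcal/mol barrier at ωB97M-V/def2-TZVP//B3LYP-D3(BJ)/def2-SVP in the gas phase, in free energy (harmonic, 1 atm), above the separated molecules.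

What does it cost, in electronic energy, to bend each partner into shape? The 21.0 kcal/mol of electronic energy to distort partner A, the 15.2 kcal/mol of electronic energy to distort partner B and the electronic interaction energy of -13.8 kcal/mol between them add up to the barrier of 22.4 kcal/mol in electronic energy above the separated molecules at B3LYP-D3(BJ)/def2-SVP in the gas phase.

Where does the step end? It closes with a reaction energy of -56.7 kcal/mol at ωB97M-V/def2-TZVP//B3LYP-D3(BJ)/def2-SVP in the gas phase, in free energy (harmonic, 1 atm), between the separate, relaxed molecules of the two sides.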